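Notes to self on the amino alcohol `CC(O)CN(C)C`, labelled `C[N:3](C)[CH2:7][CH:1](C)[OH:4]`. Start with what sits where. C1 is the methine carbon: it carries a methyl group, the hydroxyl oxygen O4 and the neighbouring methylene carbon C7. C7 carries the dimethylamino nitrogen N3. The product `C[CH:1]([CH2:7][OH:4])[N:3](C)C` has the same atoms with the two heteroatom groups swapped over: N3 now sits on C1 and O4 sits on C7, so a secondary alcohol is drawn on one side and a primary alcohol on the other. Four bonds are involved. C1-N3 forms and C7-O4 forms. C1-O4 breaks and C7-N3 breaks. The reacting atoms C1, C7, N3 and O4 make a ring of four atoms at the transition state, and nothing is added to the molecule or taken from it.

What would one guess from the drawing alone? The forecaster reasoned that the lone pair on the amine nitrogen should do the pushing. It reasoned that this lone pair could reach C1 while the oxygen there is still stretching away, so the new bond from nitrogen to C1 should be made ahead of the loss of oxygen from C1. The forecaster pictured a charge-separated arrangement with nitrogen bridging the two carbons and a departing hydroxyl group, after which the oxygen would swing over to C7 and the old bond from nitrogen to C7 would let go. The forecaster concluded that the path should run as two halves one after the other, nitrogen shift and then oxygen shift, with the single saddle expected in the middle. On the height, the forecaster argued that the hydroxyl group should leave poorly with no acid to help, that the methyl group should give limited support to positive charge on C1, and that a neutral isolated molecule could not spread separated charges, so it expected a climb beyond what a thermal process tolerates.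

Now along the path. Two conventions to fix at this point: barriers are counted from the minimum at the reactant end of the path; unless something else is named they are given in electronic energy, in the gas phase, at B3LYP-D3(BJ)/def2-SVP; and by bond order is meant the Wiberg bond order in the IAO basis.

Near the reactant end the thing to look at is how the two bonds at C1 stand against the two at C7: 2% into the stretch of the path in which the bonds change, the electronic energy at B3LYP-D3(BJ)/def2-SVP in the gas phase stands at 30.7 kcal/mol above the minimum at the reactant end of the path; C1-N3 is 2.20 Å long (bond order 0.06), C7-O4 is 2.35 Å long (0.02), C1-O4 is 1.68 Å long (0.83), C7-N3 is 1.46 Å long (0.96).

Next question: where is the top? Location of the saddle: the blind forecast that the transition state would be central holds: judged by how far the bond changes have come, the transition state is central. For its height the calculation gives a barrier in electronic energy above the minimum at the reactant end of the path at B3LYP-D3(BJ)/def2-SVP in the gas phase that comes to 90.6 kcal/mol. A single-point check on the same geometry yields a barrier in electronic energy above the minimum at the reactant end of the path at ωB97M-V/def2-TZVP//B3LYP-D3(BJ)/def2-SVP in the gas phase that comes to 88.8 kcal/mol. Set against that first value, the blind forecast of 55.0 kcal/mol for the barrier in electronic energy above the minimum at the reactant end of the path at B3LYP-D3(BJ)/def2-SVP in the gas phase lies 35.6 kcal/mol under the calculated value.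

Then the question of sequence. For the two bonds to oxygen there is a clear statement: along the path C7-O4 lags behind C1-O4. For nitrogen arriving at C1 and oxygen leaving it, the blind forecast that C1-N3 would change before C1-O4 along the path stays open: the calculation does not settle it. As to whether the exchange splits into parts, the forecast that the path would run in two stages does not hold: the path runs in one stage.

Finally the product end, where the same four distances are worth checking once again, now with N3 on C1 and O4 closing in on C7: 96% into the stretch of the path in which the bonds change, the electronic energy at B3LYP-D3(BJ)/def2-SVP in the gas phase stands at 34.8 kcal/mol above the minimum at the reactant end of the path; C1-N3 is 1.51 Å long (bond order 0.93), C7-O4 is 1.66 Å long (0.84), C1-O4 is 2.37 Å long (0.02), C7-N3 is 2.13 Å long (0.09).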